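The ring in which the bonds change holds five atoms, and the reaction as drawn carries their labels: `COC(=O)[C:4]#[N+:1][N-:2]C.C[C:8]#[C:9]c1ccco1>>COC(=O)[c:4]1[n:1][n:2](C)[c:8](C)[c:9]1-c1ccco1`. C4, N1 and N2 sit in `C[N-:2][N+:1]#[C:4]C(=O)OC`, C8 and C9 in `C[C:8]#[C:9]c1ccco1`. As drawn, from left to right, this step is a 1,3-dipolar cycloaddition of a nitrile imine to an alkyne. Reading the product: the ester group stands on C4, the furyl group on C9, and methyl groups stand on N2 and C8. Two new bonds appear in this one step: C4-C9 forms and N2-C8 forms.

Now the questions for my later self. How high is the barrier of this step? Which number do I quote, when one saddle point can be counted in several kinds of energy and from two zeros? Which way does each change of kind move the number, and by how much?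

Start with the convention: energies are given in electronic energy at ωB97M-V/def2-TZVP//B3LYP-D3(BJ)/def2-SVP in the gas phase, unless something else is named, and a barrier is counted from the separated molecules. On that footing the saddle point has an 8.6 kcal/mol barrier in electronic energy above the separated molecules at ωB97M-V/def2-TZVP//B3LYP-D3(BJ)/def2-SVP in the gas phase.

On to the next kind of energy. Zero-point energy is the vibrational energy that a molecule keeps even in its lowest vibrational state. With that term comes a 9.3 kcal/mol barrier in electronic energy with zero-point energy above the separated molecules at ωB97M-V/def2-TZVP//B3LYP-D3(BJ)/def2-SVP in the gas phase. Going from electronic energy to electronic energy with zero-point energy at B3LYP-D3(BJ)/def2-SVP in the gas phase moves the barrier, counted from the separated molecules, by 0.7 kcal/mol, which counts as about the same.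

Enthalpy is next, and the step shows an 8.9 kcal/mol barrier in enthalpy above the separated molecules at ωB97M-V/def2-TZVP//B3LYP-D3(BJ)/def2-SVP in the gas phase. Going from electronic energy to enthalpy at B3LYP-D3(BJ)/def2-SVP in the gas phase moves the barrier, counted from the separated molecules, by 0.3 kcal/mol, which counts as about the same.

Then free energy, where the harmonic treatment gives a 23.5 kcal/mol barrier in free energy (harmonic, 1 atm) above the separated molecules at ωB97M-V/def2-TZVP//B3LYP-D3(BJ)/def2-SVP in the gas phase. Going from electronic energy to free energy (harmonic, 1 atm) at B3LYP-D3(BJ)/def2-SVP in the gas phase raises the barrier, counted from the separated molecules, by 14.9 kcal/mol. The low-mode treatment gives a 23.7 kcal/mol barrier in free energy (low modes after Grimme, 1 atm) above the separated molecules at ωB97M-V/def2-TZVP//B3LYP-D3(BJ)/def2-SVP in the gas phase. The other standard state comes with a 21.6 kcal/mol barrier in free energy (harmonic, 1 M) above the separated molecules at ωB97M-V/def2-TZVP//B3LYP-D3(BJ)/def2-SVP in the gas phase. Its low-mode partner is a 21.8 kcal/mol barrier in free energy (low modes after Grimme, 1 M) above the separated molecules at ωB97M-V/def2-TZVP//B3LYP-D3(BJ)/def2-SVP in the gas phase.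

From where is the count taken? So far everything started at the separated molecules. The two partners also form a complex, and that minimum at the reactant end of the path is a zero of its own. Counted from there, the saddle point has a 16.3 kcal/mol barrier in electronic energy above the complex of the two partners at ωB97M-V/def2-TZVP//B3LYP-D3(BJ)/def2-SVP in the gas phase. The same zero in free energy gives an 18.8 kcal/mol barrier in free energy (harmonic, 1 atm) above the complex of the two partners at ωB97M-V/def2-TZVP//B3LYP-D3(BJ)/def2-SVP in the gas phase. Counted from the complex of the two partners the barrier in electronic energy at B3LYP-D3(BJ)/def2-SVP in the gas phase is 10.6 kcal/mol higher than counted from the separated molecules. The depth of the complex is no sharp number here: in a double-zeta basis close partners borrow each other's basis functions, and that lowers both the complex and the transition state by a few kcal/mol against the separated molecules.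

Now to where the step leads. The path ends with a reaction energy of -105.1 kcal/mol in electronic energy between the minima at the two ends of the path at ωB97M-V/def2-TZVP//B3LYP-D3(BJ)/def2-SVP in the gas phase. The path also carries a reaction energy of -98.4 kcal/mol in electronic energy between the minima at the two ends of the path at B3LYP-D3(BJ)/def2-SVP in the gas phase.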